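How high is the barrier of this step, and how far does its value depend on the way it is calculated?

Start with what the drawing puts on and next to the reacting atoms: `O=[S@@:7]1[CH2:4][C:1](c2ccco2)=[CH:2][CH2:6][O:3]1>>O=[S:7]=[O:3].c1coc([C:1](=[CH2:4])[CH:2]=[CH2:6])c1`. The step drawn here, read from left to right, is a retro-hetero-Diels-Alder loss of sulfur dioxide from a sultine to a diene.

In the sultine, the six-membered ring runs S7, C4, C1, C2, C6, O3 and back to S7. S7 carries a doubly bonded oxygen outside the ring and has two ring neighbours, the methylene carbon C4 and the ring oxygen O3. S7 is drawn with a defined configuration. C4 bears two hydrogens and is bonded to C1. C1 carries a furan ring, attached through the furan carbon next to the furan oxygen, and C1 is joined to C2 by the one carbon-carbon double bond of the six-membered ring. C2 bears one hydrogen. C6 is a second methylene carbon, standing between C2 and O3. The carbon chain C4, C1, C2, C6 is tied to the sulfur and its ring oxygen at its two ends: C4 to S7, C6 to O3.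

Two bonds break in this step: C4-S7 breaks, and C6-O3 breaks. C4-C1 rises to a double bond, C2-C6 rises to a double bond, and C1-C2 drops to a single bond. O3-S7 rises to a double bond. At the saddle point the reacting atoms form a ring of six atoms, and the transition state is exo. The products are sulfur dioxide, `O=[S:7]=[O:3]`, where S7 now bears two doubly bonded oxygens, and the diene `[CH2:6]=[CH:2][C:1](=[CH2:4])c1ccco1`, where the furan ring remains on C1.

Both barriers are electronic energies in the gas phase, counted from the reactant at its lowest located minimum, on geometries from B3LYP-D3(BJ)/def2-SVP. From B3LYP/def2-SVP to B3LYP-D3(BJ)/def2-SVP this step's barrier goes from 21.1 kcal/mol to 20.8 kcal/mol: by -0.3 kcal/mol. That move has a median of -0.5 kcal/mol in its class (82 steps computed alike) and runs from -2.0 kcal/mol to +0.2 kcal/mol in eight of ten: this step lies inside that span. A small median move, -0.5 kcal/mol: what counts on a next step of this class computed alike is the allowance, 1.5 kcal/mol around the barrier at B3LYP/def2-SVP with the median added: it held in eight of ten or more of these steps. This step's own sum, 20.6 kcal/mol, misses its barrier at B3LYP-D3(BJ)/def2-SVP by 0.2 kcal/mol: within the allowance; without the median added the miss is 0.3 kcal/mol; this step is itself among the 82 steps counted.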